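In `O=C(C(F)(F)F)[C:9]1=[CH:3][CH2:6]O[CH2:5]1>>O=C(C(F)(F)F)[c:9]1[cH:3][cH:6]o[cH:5]1.[H][H]`, H6-H5 forms, C6-H6 breaks and C5-H5 breaks. The step drawn here, read from left to right, is a loss of dihydrogen from a five-membered ring (a 1,4-elimination across the ring). The reactant, `O=C([C:9]1=[CH:3][CH2:6]O[CH2:5]1)C(F)(F)F`, is a neutral molecule built on a five-membered ring of four carbons and one oxygen: C9, C3, C6, the ring oxygen and C5, in that order around the ring. C9 and C3 are joined by the one double bond of the ring. C9 carries the only substituent on the ring, a trifluoroacetyl group attached through its carbonyl carbon, and C3 carries one hydrogen. C5 and C6 are the two methylene carbons of the ring. Each is bonded to the ring oxygen and each bears two hydrogens, with H5 on C5 and H6 on C6. C5 is also bonded to C9, and C6 to C3. The two reacting carbons carry nothing beyond these ring bonds and their hydrogens. H5 and H6 leave the ring as dihydrogen. Three ring bonds change in the same step: C6-C3 rises to a double bond, C9-C5 rises to a double bond, and C3-C9 drops to a single bond. The organic product, `O=C([c:9]1[cH:3][cH:6]o[cH:5]1)C(F)(F)F`, is a furan: its ring holds two double bonds, and C5 and C6 each bear a single hydrogen. Electronic energies in the gas phase, barriers from the reactant at its lowest located minimum; both levels on geometries from B3LYP-D3(BJ)/def2-SVP. 52.0 kcal/mol at B3LYP/def2-SVP, 50.8 kcal/mol at B3LYP-D3(BJ)/def2-SVP: this step's barrier moves by -1.2 kcal/mol between the two. Eight of ten of the 159 steps of its class computed alike show a move between -2.1 kcal/mol and -0.9 kcal/mol, with a median of -1.5 kcal/mol: this step lies inside that span. The barrier at B3LYP/def2-SVP with the class's median added came within 0.6 kcal/mol of the barrier at B3LYP-D3(BJ)/def2-SVP in eight of ten or more of these steps: allow for as much on a next step of the class. For this step too the sum came within the allowance: 50.5 kcal/mol, 0.3 kcal/mol from its barrier at B3LYP-D3(BJ)/def2-SVP; taken as it is, the barrier at B3LYP/def2-SVP misses that at B3LYP-D3(BJ)/def2-SVP by 1.2 kcal/mol; this step is one of the 159 steps counted.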